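`[H]/N=C\[N+:4](N)([O-:6])[CH2:3]C`

Two bonds carry this step: C3-N4 breaks and C3-O6 forms. In the starting material `[H]/N=C\[N+:4](N)([O-:6])[CH2:3]C` the nitrogen N4 bears a formal positive charge and four substituents: the ethyl group through its methylene carbon C3, the oxide oxygen O6 with its formal negative charge, an amino group and the carbon of the imine unit. In the product `[H]/N=C\[N:4](N)[O:6][CH2:3]C` the ethyl group sits on O6, both formal charges are gone, and N4 is left with three substituents. O6 stays attached to N4 throughout, so the methylene carbon simply moves from one atom to its direct neighbour, and everything else in the molecule is drawn the same on both sides.

A number quoted for such a shift always belongs to some method. The saddle point and the minima on both sides of it were optimised at B3LYP-D3(BJ)/def2-SVP, and every other level was then applied to those same structures. What does the barrier do when the dispersion term is left out? What does it do at ωB97M-V/def2-TZVP? And how high is the hurdle for the ethyl group in each case?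

One convention comes before any energy: unless something else is named, an energy here is an electronic energy at B3LYP-D3(BJ)/def2-SVP in the gas phase, and a barrier is counted from the minimum at the reactant end of the path.

The shifts come ahead of the absolute values. On the correction itself, at B3LYP-D3(BJ)/def2-SVP, in electronic energy, the D3(BJ) dispersion term moves the barrier, counted from the minimum at the reactant end of the path, by 0.6 kcal/mol, which counts as about the same. For the other method the calculation finds that, set against B3LYP-D3(BJ)/def2-SVP, ωB97M-V/def2-TZVP//B3LYP-D3(BJ)/def2-SVP raises the barrier, counted from the minimum at the reactant end of the path, by 1.5 kcal/mol, both in electronic energy in the gas phase.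

Now the heights themselves, for the move of the methylene carbon from nitrogen to oxygen: keeping the structures of the saddle point and of the minima on both sides as B3LYP-D3(BJ)/def2-SVP gave them, the barrier in electronic energy above the minimum at the reactant end of the path in the gas phase is 56.3 kcal/mol at B3LYP-D3(BJ)/def2-SVP, 55.7 kcal/mol at B3LYP/def2-SVP and 57.8 kcal/mol at ωB97M-V/def2-TZVP.

What remains is the energy balance between the two ends of the path. With the geometry's own method the rearrangement comes out with a reaction energy of -16.7 kcal/mol in electronic energy between the minima at the two ends of the path at B3LYP-D3(BJ)/def2-SVP in the gas phase. Leaving out the dispersion term gives a reaction energy of -18.4 kcal/mol in electronic energy between the minima at the two ends of the path at B3LYP/def2-SVP//B3LYP-D3(BJ)/def2-SVP in the gas phase. The third method yields a reaction energy of -14.0 kcal/mol in electronic energy between the minima at the two ends of the path at ωB97M-V/def2-TZVP//B3LYP-D3(BJ)/def2-SVP in the gas phase.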